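The forecaster could see the drawn structures and the bonds that change; it could not see one energy or one length from the calculation. What it saw can be written out: `[CH2:2]=[C:8](C)[c:3]1cn2nc(-c3ccccc3)c(c2cc1)Cc1cccc(n1)C(=O)O.C1CC[CH:9]CC1>>[C:8]([c:3]1cn2nc(c(Cc3cccc(C(O)=O)n3)c2cc1)-c1ccccc1)([CH2:2][CH:9]1CCCCC1)C`. In kind, the step is an attack of a carbon radical at the unsubstituted end of a vinyl arene.

What can be read off this drawing? C2 is the methylene carbon of the double bond to C8. C8 carries a methyl group and C3, a carbon of the fused ring system. C9 is the radical carbon of the cyclohexyl radical. One new bond forms, C2-C9, and C2-C8 becomes a single bond. In the product C8 bears the unpaired electron.

Two things have to be known here: how high the barrier stands, and how long C2-C9 is at the transition state. The structures alone give neither. The forecaster reasoned that an alkyl radical adding to a styrene-like alkene should meet a small intrinsic barrier. It thought polar charge transfer from the nucleophilic radical to the ring system should lower that barrier slightly. It expected a penalty from the twist that the groups on C8 would need for good overlap. The forecaster reasoned that dispersion between the cyclohexyl ring and the large substrate would hold the partners together, and that losing part of that contact should add to the barrier. The forecaster argued that a sigma bond replacing a pi bond should make the step clearly exothermic. That should mean an early transition state, with the forming bond still long. The forecaster concluded with one figure for the barrier and one for C2-C9.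

What stands behind the numbers that can test this? OrbMol v2 (a neural network potential) supplied energies and geometries. Values are gas-phase electronic energy, measured from the two partners' complex.

How high is the climb, then? The calculation returns a barrier that comes to 8.7 kcal/mol. The blind guess of 7.0 kcal/mol for the barrier came out 1.7 kcal/mol too low. The start is one located arrangement of the partners, in one conformer, which need not be the lowest.

And what lies on the far side of that barrier? Next comes a reaction energy of -29.7 kcal/mol between the path's two minima.

Which lengths can say what the bonds around the attacked carbon are doing? For the double bond, the optimised structures have a C2-C8 length of 1.33 Å at the reactant end, C2-C8 measuring 1.35 Å in the transition state and C2-C8 measuring 1.50 Å at the path's product end. The link from C8 into the ring has a C8-C3 length of 1.48 Å at the path's start, C8-C3 measuring 1.47 Å in the transition structure and C8-C3 measuring 1.41 Å in the path's last minimum.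

What remains is the new bond itself. The computed structures show C2-C9 of length 1.54 Å at the path's end, against C2-C9 measuring 2.35 Å at the transition state. The guess of 2.30 Å for C2-C9 came out 0.05 Å too short. The potential imitates ωB97M-V in def2-TZVPD.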